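`C[c:3]1[n:5][n:11][cH:7][n:8][n:2]1.C[CH:1]=[CH2:10]>>C[C@:3]12[N:5]=[N:11][C@H:7]([N:8]=[N:2]1)[CH2:10][C@@H:1]2C`

`C[c:3]1[n:5][n:11][cH:7][n:8][n:2]1.CC(=O)N[CH:1]=[CH2:10]>>CC(=O)N[C@@H:1]1[C@:3]2(C)[N:5]=[N:11][C@@H:7]([N:8]=[N:2]2)[CH2:10]1`

The two reactions shown share their class: either one, taken from left to right as drawn, is a Diels-Alder reaction of an azine with an alkene or allene.

Same in both: the left-hand side holds one azine, a six-membered ring running C3, N5, N11, C7, N8, N2, with a methyl group on C3 and a hydrogen on C7, plus one alkene with its double bond between C1 and C10. C10 is a bare methylene end. The right-hand side is a single bicyclic molecule, with C3 and C7 as bridgeheads joined through N5-N11, through N2-N8 and through C1-C10.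

Bond changes, told once for both members: two bonds form, C3-C1 and C7-C10. As drawn, no pair of bonded atoms comes apart. C3-N2, C3-N5, N8-C7 and N11-C7 drop to single bonds, N2-N8 and N5-N11 rise to double bonds, and C1-C10 drops to a single bond.

The one changed group stands on C1. In the methyl member it is a methyl group, and in the acetamido member an acetamido group, attached through its nitrogen. On both sides the group sits directly on C1, an atom whose bonds change. On the right-hand side C1 is bonded to C3 and C10, so the group stands next to both of those atoms.

Two reaction energies within 1.0 kcal/mol of each other are too close to call; otherwise the more negative one is named as the lower; neither the kind of energy nor the level changes: each number is an electronic reaction energy at B3LYP-D3(BJ)/def2-SVP; either member's reaction energy is a difference between the separate, relaxed molecules of the two sides: right-hand side less left-hand side; the structures of reactants and products were optimised once, in the gas phase, and both media use them.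

In the gas phase the reaction energy of the methyl member is -22.6 kcal/mol and that of the acetamido member -19.1 kcal/mol; the two differ by 3.5 kcal/mol, with the methyl member the lower.

The reaction energies in a conductor-like polarizable continuum model of toluene are -22.3 kcal/mol (the methyl member) and -18.2 kcal/mol (the acetamido member); the two differ by 4.1 kcal/mol, with the methyl member the lower.

The acetamido member's reaction energy less the methyl member's equals the energy of an exchange on paper, in which the acetamido member's reaction runs forwards and the methyl member's backwards.

On going from the gas phase to the conductor-like model of toluene the reaction energy of the methyl member shifts by +0.3 kcal/mol, the one of the acetamido member by +0.9 kcal/mol; the difference reads +3.5 kcal/mol in the gas phase and +4.1 kcal/mol in the conductor-like model of toluene and so changes by 0.6 kcal/mol.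

For this class the count runs over 319 pairs, which draw on 277 reactions: a pair's difference changes by a median of 0.4 kcal/mol, against 0.9 kcal/mol for a reaction energy alone, both as sizes; in eight pairs out of ten the change is 0.7 kcal/mol or less; a lower member can be named in the gas phase in 233 pairs: in the conductor-like model of toluene the same member is lower in 217, the other in none, and the call is too close in 16; this pair is one of the pairs counted for the class.

Looking ahead to the next pair of this class, the difference in the conductor-like model of toluene can be put equal to the one in the gas phase, a rule that is off by 0.7 kcal/mol or less eight times out of ten; in 217 of the 233 ranked pairs the lower member stays the same; one reaction energy alone shifts by 0.9 kcal/mol in the median, at least double the 0.4 kcal/mol of a difference; whether the continuum model is right in itself, these counts do not say.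

Carried over unchanged, this pair's difference would be off by 0.6 kcal/mol, within the 0.7 kcal/mol allowed; the ranking is the same both times: the methyl member lies lower in the gas phase and in the conductor-like model of toluene.

How often such an estimate holds was counted on some computed cases of the class; for further cases it may hold less often.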